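`Fc1ccc([C@@H:1]2[CH2:7][CH:9]=[N:2]2)cc1>>Fc1ccc(/[CH:1]=[N:2]/[CH:9]=[CH2:7])cc1`

`C1CCC([C@@H:1]2[N:2]=[CH:9][CH2:7]2)C1>>C1CCC(/[CH:1]=[N:2]/[CH:9]=[CH2:7])C1`

The two reactions drawn here belong to one class: read from left to right, each is a four-electron ring opening of a 1-azetine.

A single group separates the two structures: the 4-fluorophenyl member carries on C1 a benzene ring with fluorine at the para position, and the cyclopentyl member carries on that same atom a saturated five-membered carbon ring, joined through one of its ring carbons. The rest of the two reactants is alike. Each is a four-membered ring of C1, C7, C9 and N2, in which C1 is bonded to C7 and N2, C7 is a methylene carbon bonded to C9, and C9 holds one hydrogen and is double-bonded to N2. C1 also holds one hydrogen and is a stereocentre. In both members the bond C7-C1 breaks, and no bond forms between atoms that were apart. N2-C1 rises to a double bond, C9-N2 drops to a single bond, and C7-C9 rises to a double bond. The changed group stands directly on C1, an atom of the breaking bond. Each product is an open chain running C1, N2, C9, C7, with a terminal methylene at C7 and the group still on C1.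

Each structure is the one optimised in the gas phase, and the solvent model is laid on it by a single point; the numbers compared are electronic energies at B3LYP-D3(BJ)/def2-SVP; gaps of 1.0 kcal/mol or less are left uncalled; a barrier means, for both members, the height above the reactant at its lowest located minimum.

In the gas phase one finds a barrier of 25.5 kcal/mol for the 4-fluorophenyl member and of 31.3 kcal/mol for the cyclopentyl member: the two lie 5.8 kcal/mol apart, and the 4-fluorophenyl member has the lower barrier.

The barriers in a conductor-like polarizable continuum model of acetonitrile are 25.9 kcal/mol for the 4-fluorophenyl member and 31.6 kcal/mol for the cyclopentyl member; the gap is 5.7 kcal/mol, and the lower barrier is the 4-fluorophenyl member's.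

The barriers move by +0.4 kcal/mol for the 4-fluorophenyl member and by +0.3 kcal/mol for the cyclopentyl member between the gas phase and the conductor-like model of acetonitrile; the gap between the two, counted as the cyclopentyl member's barrier less the 4-fluorophenyl member's, changes from +5.8 kcal/mol to +5.7 kcal/mol, by 0.1 kcal/mol.

Over 399 counted pairs, made of 336 reactions of this class, barriers move by 0.4 kcal/mol in the median, gaps by 0.4 kcal/mol, each taken without its sign; in eight of ten pairs the gap moves by 0.9 kcal/mol at most; the order that is called in the gas phase, in 266 pairs, stands in the conductor-like model of acetonitrile in 248, is turned round in none and is too close to call in 18; this pair is one of those counted.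

For a further pair of this class, what the gap is in the gas phase serves as the estimate in the conductor-like model of acetonitrile, and 0.9 kcal/mol is what eight of ten keep within; the barriers themselves move no further in this class: 0.4 kcal/mol in the median against 0.4 kcal/mol; these numbers are on the change of medium alone, not on how true the continuum model is.

This pair's gap moves by 0.1 kcal/mol, within the 0.9 kcal/mol that eight of ten keep; the pair's order holds: the 4-fluorophenyl member has the lower barrier in the gas phase and in the conductor-like model of acetonitrile.

How often such an estimate holds was counted on some computed cases of the class; for further cases it may hold less often.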